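What happens, bond by bond, when these two molecules react?

Let us begin with the drawing, with labels on the reacting atoms: `c1ccc([N+:7](=[CH2:8])[O-:5])cc1.COC(=O)O[CH:9]=[CH2:1]>>COC(=O)O[C@@H:9]1[O:5][N:7](c2ccccc2)[CH2:8][CH2:1]1`. In the first molecule, `[CH2:8]=[N+:7]([O-:5])c1ccccc1`, N7 stands in the middle of three atoms. It is double-bonded to the methylene carbon C8 and singly bonded to O5, and it also carries a phenyl ring. The formal charges are plus on N7 and minus on O5. In the second molecule, `[CH2:1]=[CH:9]OC(=O)OC`, the double bond joins C9 and C1. C1 is a methylene end with hydrogens alone on it. C9 carries one hydrogen and the methoxycarbonyloxy group, attached through an oxygen atom.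

The step drawn here, read from left to right, is a 1,3-dipolar cycloaddition of a nitrone to an alkene.

Now read the two sides of the drawing against each other. On the right, C8 is joined to C1 and O5 is joined to C9, so two bonds form: C8-C1 and O5-C9. C8-N7 drops to a single bond, and C1-C9 drops to a single bond. The product holds a five-membered ring. Walking round it from O5, you meet N7, C8, C1 and C9, which is bonded to O5. N7 keeps its phenyl ring, and C9 keeps the methoxycarbonyloxy group. The path we walk has an exo transition state.

Now for the calculation. For the energies, the level is B3LYP-D3(BJ)/def2-SVP in the gas phase, the energies are given in electronic energy and a barrier is counted from the complex of the two partners, unless something else is named. For the bonds, the bond orders are of Wiberg's kind, in the IAO basis.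

Let us watch the pairs C8 with C1 and O5 with C9 as we walk from the reactant end. For these atoms, the point at 2% of the stretch of the path in which the bonds change has an electronic energy at B3LYP-D3(BJ)/def2-SVP in the gas phase of 5.6 kcal/mol above the complex of the two partners, with 2.81 Å for C8-C1 (bond order 0.05), 2.60 Å for O5-C9 (0.05).

Where does the transition state lie? The transition state is reached at 44% of the stretch of the path in which the bonds change.

How high does the energy stand there? The calculation gives a barrier of 12.0 kcal/mol in electronic energy above the complex of the two partners at B3LYP-D3(BJ)/def2-SVP in the gas phase. Beside it stands a barrier of 14.6 kcal/mol in electronic energy above the complex of the two partners at ωB97M-V/def2-TZVP//B3LYP-D3(BJ)/def2-SVP in the gas phase.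

What kind of transition state is this, early or late? At the transition state the two forming bonds stand, on average, at 32% of their change in bond order; under 40% counts as early and over 60% as late, so it is early; the per cent of the stretch measures something else, the place on the way.

The path runs in one stage.

Look once more at C8-C1 and O5-C9: the point at 97% of the stretch of the path in which the bonds change has an electronic energy at B3LYP-D3(BJ)/def2-SVP in the gas phase of 24.2 kcal/mol below the complex of the two partners, with 1.56 Å for C8-C1 (bond order 0.97), 1.56 Å for O5-C9 (0.86).

The path goes on beyond the point at 97% of that stretch: the energy there is still 6.2 kcal/mol above the minimum at the product end of the path. The step has a reaction energy that comes to -30.4 kcal/mol in electronic energy between the minima at the two ends of the path at B3LYP-D3(BJ)/def2-SVP in the gas phase.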